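The question is how high the barrier of the step `Cn1nc(C2CCCC2)cc1[C@@H](CO)[OH:8].CN(C)c1cc[n+:9]([C:6](C)=O)cc1.CC(=O)[O-:4]>>Cn1nc(C2CCCC2)cc1[C@@H](CO)[O:8][C:6](C)=O.CC(=O)[OH:4].CN(C)c1cc[n:9]cc1` lies and how long O8-C6 and O8-H8 are at the transition state.

The forecaster thought that the cation would be a very strong acylating agent. In kind, the step is an acyl transfer from an acyl pyridinium ion to an alcohol, with a carboxylate taking the proton. The forecaster had the structures, the changing bonds, the method and the questions, but no number.

In the drawn reactants O8 is a secondary hydroxyl oxygen bearing H8, on a carbon joined to the pyrazole ring and to a hydroxymethyl group. C6 is the carbonyl carbon of the acetyl group, bonded to N9 of the positively charged pyridinium ring, which carries a dimethylamino group opposite N9. The acetate bears a negative charge at O4. O8-C6 forms, H8-O4 forms, C6-N9 breaks and O8-H8 breaks, and all three products are neutral as drawn.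

The forecaster reasoned that the dimethylamino group would stabilise the cation only moderately. The forecaster assumed that the reactants would lie as a tight ion pair in the gas phase. The forecaster argued that acetate would be a strong base in the gas phase and that it would pull the proton early. The forecaster reasoned that this would make O8 strongly nucleophilic. The cost should lie in reorganising the ion pair and in partly losing the carbonyl conjugation at C6. The forecaster judged that these two costs would fix the barrier.

At the saddle point the proton should be moving substantially towards acetate. The forecaster reasoned that the alcohol oxygen would become far more acidic on bonding to the cationic acyl carbon. O8-H8 should be clearly stretched and should stay unbroken. The forecaster expected O8-C6 to be long beside a finished ester single bond. The forecaster pictured a fairly early attack on a highly electrophilic centre.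

Both geometries and energies come from OrbMol v2, which is a neural network potential. The potential stands in for ωB97M-V/def2-TZVPD. Every electronic energy includes a correction from a small network trained on like steps at the potential's target DFT level. Gas-phase electronic energy is meant, counted from the minimum on the reactant side; at the start of the path the molecules lie together as a single complex. This step carries a -12.7 kcal/mol reaction energy from one end of the path to the other, with the products still together as one complex. The climb comes out as a barrier of 5.1 kcal/mol. The blind forecast of 10.0 kcal/mol for the barrier lies 4.9 kcal/mol over the calculated value. A single arrangement and conformer of the partners was followed, and a lower one may exist.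

Next comes the transition state. Bond orders are Wiberg values, by GFN2-xTB. At the hydroxyl group the reactant side has an O8-H8 length of 1.01 Å at the path's reactant end, and the saddle point has O8-H8 measuring 1.32 Å at the saddle point. The forecast of 1.20 Å for O8-H8 is 0.12 Å shorter than the calculated value. The saddle point also shows O8-H8 with a bond order of 0.27. On the acetate side the optimised structure has H8-O4 at 1.11 Å in the transition state and H8-O4 with a bond order of 0.56. The product side has an H8-O4 separation of 0.98 Å at the path's product end.

At the acetyl carbon the reactant side has a C6-N9 distance of 1.47 Å in the path's first minimum. The saddle point has C6-N9 measuring 1.51 Å at the saddle point and C6-N9 with a bond order of 0.85. The contact with the hydroxyl oxygen appears at the transition state as O8-C6 with a bond order of 0.24, and the product side has O8-C6 of length 1.38 Å at the path's product end. The transition state has O8-C6 at 2.10 Å. The guess of 1.75 Å for O8-C6 is 0.35 Å shorter than the calculated value. Zero-point energy is left out of the electronic energies, while a hydrogen moves in this step. The path ends with the pyridine off the carbon, and a shallow adduct in between cannot be ruled out at the reference level.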